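In `COc1cccc([CH:3]2[CH:6]=[CH:8][CH:7]=[CH:4]2)c1` a five-membered carbon ring carries two groups on its one saturated carbon, C3: the hydrogen H3 and a phenyl ring with a methoxy group. The neighbours of C3 within the small ring are C6 and C4, the two ends of the diene unit. In the product `COc1cccc([C:3]2=[CH:6][CH:8]=[CH:7][CH2:4]2)c1` the hydrogen stands on C4. The bond H3-C3 breaks and H3-C4 forms. In the drawn structures C3-C6 rises to a double bond, and so does C8-C7. C6-C8 drops to a single bond, as does C7-C4. The aryl group is thereby attached to a doubly bonded carbon of the diene.

The forecaster reasoned that a hydrogen shift of this type in a five-membered ring should be easy, since the migrating hydrogen would already lie close to the receiving carbon. It reasoned further that the aryl group should begin to conjugate with the developing diene at the saddle point, which would help the barrier. For the reaction energy the forecaster argued that the product should lie below the reactant, because the aryl ring would gain conjugation with the diene. The forecaster thought the methoxy group would count for little, since it is remote from the reacting atoms.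

A convention is needed for what comes next: barriers are counted from the reactant at its lowest located minimum; unless something else is named they are given in electronic energy, in the gas phase, at ωB97M-V/def2-TZVP//B3LYP-D3(BJ)/def2-SVP. For the hydrogen shift the calculation yields a barrier in electronic energy above the reactant at its lowest located minimum at ωB97M-V/def2-TZVP//B3LYP-D3(BJ)/def2-SVP in the gas phase that comes to 24.4 kcal/mol. On this quantity, the blind forecast of 25.0 kcal/mol for the barrier in electronic energy above the reactant at its lowest located minimum at ωB97M-V/def2-TZVP//B3LYP-D3(BJ)/def2-SVP in the gas phase lies 0.6 kcal/mol over the calculated value and counts as a hit. Across the two sides of the step, the blind forecast of -3.0 kcal/mol for the reaction energy in electronic energy between the separate, relaxed molecules of the two sides at ωB97M-V/def2-TZVP//B3LYP-D3(BJ)/def2-SVP in the gas phase lies 1.6 kcal/mol over the calculated value and counts as a hit.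

The same saddle point can be quoted in other kinds of energy. As a start, going from electronic energy to electronic energy with zero-point energy at B3LYP-D3(BJ)/def2-SVP in the gas phase lowers the barrier, counted from the reactant at its lowest located minimum, by 2.3 kcal/mol. For the thermal step, going from electronic energy to enthalpy at B3LYP-D3(BJ)/def2-SVP in the gas phase lowers the barrier, counted from the reactant at its lowest located minimum, by 2.4 kcal/mol. One then arrives at a barrier in free energy (harmonic, 1 atm) above the reactant at its lowest located minimum at ωB97M-V/def2-TZVP//B3LYP-D3(BJ)/def2-SVP in the gas phase that comes to 22.3 kcal/mol. With the other treatment of the soft vibrations the result is a barrier in free energy (low modes after Grimme, 1 atm) above the reactant at its lowest located minimum at ωB97M-V/def2-TZVP//B3LYP-D3(BJ)/def2-SVP in the gas phase that comes to 22.3 kcal/mol. The standard state of a free energy for dissolved species is a fixed concentration of one mole per litre in place of a fixed gas pressure. With that change one finds a barrier in free energy (low modes after Grimme, 1 M) above the reactant at its lowest located minimum at ωB97M-V/def2-TZVP//B3LYP-D3(BJ)/def2-SVP in the gas phase that comes to 22.3 kcal/mol.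

There remains the starting point of the count. Taken from the other zero that the path offers, the computed result is a barrier in electronic energy above the minimum at the reactant end of the path at ωB97M-V/def2-TZVP//B3LYP-D3(BJ)/def2-SVP in the gas phase that comes to 23.9 kcal/mol.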